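The problem as set: for `O=[C:3]=[O:11].C[CH:8]1[CH2:6][C:4]1(O)[OH:9]>>O=[CH:3][OH:11].C[C:8](=[CH2:6])[C:4](O)=[O:9]`, how high is the barrier, and what are the distances C3-H8, O11-H9, C8-H8, C4-C6 and O9-H9 at the transition state? The convention comes next. The saddle point and the energies are the RGD1 data set's: electronic energies at B3LYP-D3/TZVP in the gas phase, each side as the set optimised it, each molecule on its own. The set assigned the saddle point to this reaction with a trained classifier and reports no path followed from it at a DFT level. Bond orders (Wiberg, IAO basis) and IAO charges are ours, at B3LYP-D3(BJ)/def2-SVP on the set's geometries.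

I read the structures. The reactants are `O=[C:3]=[O:11]` and `C[CH:8]1[CH2:6][C:4]1(O)[OH:9]`. The second one is a three-membered ring of C8, C6 and C4. C4 carries two hydroxyl groups, one of them O9-H9. C8 carries a methyl group and H8. The products are `O=[CH:3][OH:11]` and `[CH2:6]=[C:8](C)[C:4](=[O:9])O`. I list the bonds. C3-H8 forms and O11-H9 forms. C8-H8 breaks, C4-C6 breaks and O9-H9 breaks. C8-C6 rises to a double bond, and C4-O9 rises to a double bond. C3-O11 drops to a single bond. At the transition state the reacting atoms form a ring of eight atoms.

How high should the barrier be? The forecaster reasoned that the opening of the small ring and the new carbonyl-type bond help. It thought that the carbon dioxide partner takes up a hydride poorly, is a very weak base and has to bend. The forecaster expected C3-H8 to be long and only partly formed at the transition state. It reasoned that H9 would have only begun to stretch away from O9.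

I turn to the numbers. The calculation gives a 56.2 kcal/mol barrier above the separate reactants. On that height, the blind forecast of 34.0 kcal/mol for the barrier came out 22.2 kcal/mol too low. The two sides differ by a reaction energy of -1.9 kcal/mol. The way back has a reverse barrier of 58.1 kcal/mol above the separate products.

Next the geometry. The optimised saddle point has 1.44 Å for C3-H8 and 1.57 Å for O11-H9 and 1.31 Å for C8-H8 and 2.13 Å for C4-C6 and 1.02 Å for O9-H9 at the transition state. For the hydrogen arriving at C3: the forecast of 1.45 Å for C3-H8 came out 0.01 Å too long, which counts as a hit. The forecast of 1.10 Å for O9-H9 came out 0.08 Å too long, which counts as a hit.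

How far has each bond come? On the ring bond, C4-C6 has made 67% of its change in bond order. For the carbon-bound hydrogen, C8-H8 has made 45% of its change in bond order, and C3-H8 has made 40% of its change in bond order. On average the several forming and breaking bonds stand at 39% of their change in bond order.

The answer: a barrier of 56.2 kcal/mol above the separate reactants at B3LYP-D3/TZVP; C3-H8 at 1.44 Å and O11-H9 at 1.57 Å and C8-H8 at 1.31 Å and C4-C6 at 2.13 Å and O9-H9 at 1.02 Å at the transition state. A second calculation, at the more reliable ωB97M-V/def2-TZVP//B3LYP-D3(BJ)/def2-SVP and with each molecule at its lowest located minimum, gives this step a forward barrier of 67.8 kcal/mol.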